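Question: for the loss of carbon dioxide from the bridged lactone `O=C1C[C@@]2(C[C@H:8]3[CH:7]=[CH:2][C@@H:1]2[C:6](=O)[O:3]3)C(=O)O1`, which bonds change, and how high is the barrier at each of the levels applied to the same optimised structures?

Two bonds have to go: C1-C6 breaks and C8-O3 breaks. With the labels in place the reactant is `O=C1C[C@@]2(C[C@H:8]3[CH:7]=[CH:2][C@@H:1]2[C:6](=O)[O:3]3)C(=O)O1`. The lactone bridge consists of the carbonyl carbon C6 and the ring oxygen O3. It spans C1 and C8, and these two carbons are also joined through the double bond between C2 and C7. Cutting the bridge at its two ends sets C6 and O3 free as `O=[C:6]=[O:3]`. In that fragment O3-C6 rises to a double bond. The carbon skeleton that remains is `O=C1C[C@]2([CH:1]=[CH:2][CH:7]=[CH:8]C2)C(=O)O1`. There C1-C2 rises to a double bond, C7-C8 rises to a double bond, and C2-C7 drops to a single bond. Six atoms take part: C1, C2, C7, C8, O3 and C6. The spiro carbon next to C1 and the anhydride ring attached to it are drawn alike on both sides of the equation. No new bond forms between atoms that were apart, so one molecule becomes two.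

The structures say which bonds change; they give no energies. How high is the saddle point above the reactant? What do the other functionals and basis sets give on the same optimised structures? What does the separation into two molecules cost or return?

For the energies a convention comes first: the level is B3LYP-D3(BJ)/def2-SVP in the gas phase and the energies are given in electronic energy, unless something else is named; a barrier is counted from the reactant at its lowest located minimum.

As for the barriers, on the geometries optimised at B3LYP-D3(BJ)/def2-SVP, the saddle point's and those of the minima on both sides, the barrier in electronic energy above the reactant at its lowest located minimum in the gas phase comes to 31.3 kcal/mol at B3LYP/def2-SVP, 38.4 kcal/mol at M06-2X/def2-TZVP, 40.0 kcal/mol at ωB97M-V/def2-SVP, 35.8 kcal/mol at ωB97X-D/def2-TZVP and 30.9 kcal/mol at B3LYP-D3(BJ)/def2-SVP.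

Next come the reaction energies. At the geometry's own level the calculation gives a reaction energy of -3.7 kcal/mol in electronic energy between the separate, relaxed molecules of the two sides at B3LYP-D3(BJ)/def2-SVP in the gas phase. With the dispersion term left out it gives a reaction energy of -10.1 kcal/mol in electronic energy between the separate, relaxed molecules of the two sides at B3LYP/def2-SVP//B3LYP-D3(BJ)/def2-SVP in the gas phase. The next functional yields a reaction energy of -4.2 kcal/mol in electronic energy between the separate, relaxed molecules of the two sides at M06-2X/def2-TZVP//B3LYP-D3(BJ)/def2-SVP in the gas phase. The calculation then gives a reaction energy of 3.3 kcal/mol in electronic energy between the separate, relaxed molecules of the two sides at ωB97M-V/def2-SVP//B3LYP-D3(BJ)/def2-SVP in the gas phase. The remaining level supplies a reaction energy of -6.9 kcal/mol in electronic energy between the separate, relaxed molecules of the two sides at ωB97X-D/def2-TZVP//B3LYP-D3(BJ)/def2-SVP in the gas phase.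

Now the shifts of the barrier against the geometry's own level, in the same order. For the dispersion term, at B3LYP-D3(BJ)/def2-SVP, in electronic energy, the D3(BJ) dispersion term moves the barrier, counted from the reactant at its lowest located minimum, by 0.4 kcal/mol, which counts as about the same. As the calculation has it, going from B3LYP-D3(BJ)/def2-SVP to M06-2X/def2-TZVP//B3LYP-D3(BJ)/def2-SVP, in electronic energy in the gas phase, raises the barrier, counted from the reactant at its lowest located minimum, by 7.5 kcal/mol. Likewise, going from B3LYP-D3(BJ)/def2-SVP to ωB97M-V/def2-SVP//B3LYP-D3(BJ)/def2-SVP, in electronic energy in the gas phase, raises the barrier, counted from the reactant at its lowest located minimum, by 9.2 kcal/mol. For the remaining level, going from B3LYP-D3(BJ)/def2-SVP to ωB97X-D/def2-TZVP//B3LYP-D3(BJ)/def2-SVP, in electronic energy in the gas phase, raises the barrier, counted from the reactant at its lowest located minimum, by 4.9 kcal/mol.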